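`C[N+:2](C)([C@H:9](C(N)=O)[CH3:6])[O-:5]`

Three bonds have to be made or broken here: H6-O5, H6-C6 and C9-N2. The reaction as drawn is `C[N+:2](C)([C@H:9](C(N)=O)[CH3:6])[O-:5]>>NC(=O)[CH:9]=[CH2:6].C[N:2](C)[OH:5]`. As drawn, from left to right, this step is a Cope elimination.

What is the molecule on the left? `[CH3:6][C@@H:9](C(N)=O)[N+:2](C)(C)[O-:5]` is an amine oxide. N2 carries a formal positive charge and O5 a formal negative charge, and two methyl groups stand on N2 beside its bond to C9. C9 is a stereocentre and bears a primary amide group. C6 is the methyl carbon on C9, and H6 is one of its three hydrogens.

Which bonds change, and how? H6-C6 breaks and H6-O5 forms, so the hydrogen ends up on the oxygen of the amine oxide. C9-N2 breaks, and the nitrogen and its oxygen part from the carbon chain. C6-C9 rises to a double bond.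

What stands on the right? Two separate molecules without formal charges: acrylamide `[CH2:6]=[CH:9]C(N)=O`, in which C9 is an alkene carbon, and dimethylhydroxylamine `CN(C)O`.

Geometries, harmonic frequencies and energies are all computed at B3LYP-D3(BJ)/def2-SVP in the gas phase; a reaction energy here is the product side's energy less the reactant side's, taken between the separate, relaxed molecules of the two sides; throughout this class one molecule becomes two; 298.15 K, every species an ideal gas at 1 atm. The correction of this step is -17.6 kcal/mol: its reaction energy is 15.1 kcal/mol in electronic energy and -2.5 kcal/mol in free energy. By itself the entropy term is -14.9 kcal/mol: each of the two products has translation and rotation of its own, where the one reactant had a single share; zero-point energy and thermal enthalpy make up the other -2.7 kcal/mol of the correction. Across all classes, over 8,144 computed steps in which one molecule becomes two (none larger than 24 non-hydrogen atoms), around a median of -15.1 kcal/mol, four in five of the corrections lie from -17.1 kcal/mol to -13.3 kcal/mol; without a class to go by, the estimate is the electronic reaction energy less 15.1 kcal/mol, give or take 2.0 kcal/mol. That margin comes from the steps counted, most of which lose a small molecule, and does not hold for every class: many steps that split a molecule take off about 18 kcal/mol. Set apart as this class, 66 counted steps show a median correction of -17.1 kcal/mol, with -18.4 kcal/mol to -16.2 kcal/mol for four in five; this step lies inside that range. Knowing the class sharpens the estimate: take 17.1 kcal/mol off the electronic reaction energy of a further step to reach the one in free energy, margin 1.3 kcal/mol (how far that range reaches from its median); both margins are on the correction between the two kinds of energy, neither on the level's own error. On this step the coarser rule gives 0.0 kcal/mol against -2.5 kcal/mol computed: 2.5 kcal/mol apart, outside the coarser rule's margin of 2.0 kcal/mol. Worked with the class's median, 15.1 kcal/mol less 17.1 kcal/mol comes to -2.0 kcal/mol, 0.5 kcal/mol from the computed -2.5 kcal/mol, inside the class's margin of 1.3 kcal/mol; here the class's rule comes nearer.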